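`CC[S:3]([CH2:9][CH3:8])=[N:5]S(=O)(=O)C1CC1`

H8-N5 to make, H8-C8 and C9-S3 to break: what happens in the step `CC[S:3]([CH2:9][CH3:8])=[N:5]S(=O)(=O)C1CC1>>[CH2:8]=[CH2:9].CC[S:3][NH:5]S(=O)(=O)C1CC1`, and what barrier does the calculation give for it?

The step drawn here, read from left to right, is a syn elimination of a sulfilimine over five centres, the nitrogen taking the beta hydrogen, giving an alkene and a sulfenamide.

The reactant `CC[S:3]([CH2:9][CH3:8])=[N:5]S(=O)(=O)C1CC1` has a sulfur atom, S3, that carries two ethyl groups and a double bond to N5. The other substituent on N5 is a sulfonyl group, whose sulfur bears two oxygens and a cyclopropane ring of three carbons. One of the two ethyl groups reacts: its methylene carbon C9 is bonded to S3, and its methyl carbon C8 holds H8 among three hydrogens. H8 passes from C8 to N5, so H8-C8 breaks and H8-N5 forms, and C9-S3 breaks in the same step. C8-C9 rises to a double bond, and these two carbons now make up ethene, `[CH2:8]=[CH2:9]`. In the second product, `CC[S:3][NH:5]S(=O)(=O)C1CC1`, N5 bears the former H8 and a single bond to S3, and S3 has one ethyl group left.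

Barriers from the reactant at its lowest located minimum, in electronic energy, in the gas phase, on geometries optimised at B3LYP-D3(BJ)/def2-SVP.

This step's barrier reads 23.4 kcal/mol at B3LYP/def2-SVP and 23.0 kcal/mol at B3LYP-D3(BJ)/def2-SVP, a move by -0.4 kcal/mol.

The moves of 95 steps computed alike in its class have the median 0.0 kcal/mol; eight of ten are found in the span from -0.8 kcal/mol to +0.8 kcal/mol: this step lies inside that span.

Little comes from the class's median move, 0.0 kcal/mol, so look to the allowance; for a next step computed alike expect the barrier at B3LYP-D3(BJ)/def2-SVP within 0.8 kcal/mol of its barrier at B3LYP/def2-SVP plus the class's median: the sum lay that near in eight of ten or more of the steps counted.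

With nothing added this step's barriers at B3LYP/def2-SVP and at B3LYP-D3(BJ)/def2-SVP lie 0.4 kcal/mol apart; with the median added the sum reads 23.4 kcal/mol and misses by 0.4 kcal/mol: within the allowance.

This step belongs to the 95 steps counted. On the same geometries the more reliable ωB97M-V/def2-TZVP gives this step a barrier of 34.1 kcal/mol.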